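Start at the alkene `C[C:8](C)=[CH2:3]`: C8 carries two methyl groups, and C3 is a methylene end with two hydrogens, joined to C8 by the double bond. One alkene carbon has no hydrogen on it, and the other has no carbon substituent beyond C8. The peracid `FC(F)(F)[C:6](=[O:9])[O:1][OH:10]` has a trifluoromethyl group on C6, and C6 also bears O9 by a double bond and O1 by a single bond. From O1 the chain runs on to O10, and O10 carries H10, the one hydrogen on that molecule. The whole step as drawn: `C[C:8](C)=[CH2:3].FC(F)(F)[C:6](=[O:9])[O:1][OH:10]>>C[C:8]1(C)[CH2:3][O:10]1.FC(F)(F)[C:6]([OH:9])=[O:1]`. As drawn, from left to right, this step is an epoxidation of an alkene by a peracid (the Prilezhaev reaction).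

O10 is the atom handed over between the two molecules: it starts out bonded to O1 and H10, and it ends up bonded to C3 and C8. On the alkene side, C3-O10 and C8-O10 form, and C3-C8 drops to a single bond. On the peracid side, O10-O1 breaks and O10-H10 breaks. H10 stays with the peracid's remaining atoms, as H10-O9 forms. At C6, C6-O9 drops to a single bond and O1-C6 rises to a double bond. The new ring in `C[C:8]1(C)[CH2:3][O:10]1` has three atoms, C3, C8 and O10; C8 now bears the two methyl groups and two ring bonds, and C3 its two hydrogens and two ring bonds. The trifluoromethyl group stays on C6 in `[O:1]=[C:6]([OH:9])C(F)(F)F`, a carboxylic acid whose hydroxyl oxygen is O9.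

The geometries come from B3LYP-D3(BJ)/def2-SVP; the barriers, electronic energies in the gas phase, count from the separated molecules. At M06-2X/def2-TZVP this step's barrier is 18.4 kcal/mol, at ωB97M-V/def2-TZVP 14.7 kcal/mol: a move by -3.7 kcal/mol. That move has a median of -3.9 kcal/mol in its class (149 steps computed alike) and runs from -4.4 kcal/mol to -3.1 kcal/mol in eight of ten: this step lies inside that span. The barrier at M06-2X/def2-TZVP with the class's median added came within 0.8 kcal/mol of the barrier at ωB97M-V/def2-TZVP in eight of ten or more of these steps: allow for as much on a next step of the class. Tried on this step: 14.5 kcal/mol expected, 14.7 kcal/mol found at ωB97M-V/def2-TZVP: off by 0.2 kcal/mol, inside the allowance.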